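The step `Br[C:3]#[N+:8][O-:2].CC/[CH:5]=[CH:6]/C=O>>CC[C@@H:5]1[O:2][N:8]=[C:3](Br)[C@H:6]1C=O` has two bonds to make, C3-C6 and O2-C5, and none that breaks outright. C3-N8, a triple bond as drawn, drops to a double bond, and C6-C5 drops to a single bond. The left-hand partner is a nitrile oxide that carries bromine: a chain of C3, N8 and O2, with bromine on C3, a formal positive charge on N8 and a formal negative charge on O2. C3 and O2 are the two ends of that chain, and each of them gains one new bond. The other partner is an unsaturated aldehyde. C5 and C6 are the two carbons of its double bond; C5 carries an ethyl group, C6 carries the formyl group, and each holds one hydrogen. Each of these two carbons receives one new bond, and the drawing fixes the pairing: O2 goes to the ethyl-bearing C5, and C3 goes to the formyl-bearing C6. The product has a five-membered ring, read round as C5, O2, N8, C3 and C6. O2 and N8 are joined by a single bond on both sides of the arrow as drawn, and the formal charges on N8 and O2 are gone from the product. Bromine stays on C3, the ethyl group on C5 and the formyl group on C6. C5 and C6 each end up with four different groups, and the product is drawn with a defined configuration at both. At the saddle point of this step the carbonyl of the formyl group is s-trans to the reacting C6-C5 double bond, and there the reacting atoms form a ring of five atoms. Energies are electronic, at B3LYP-D3(BJ)/def2-SVP; the barrier is counted from the complex of the two partners; each number in a solvent rests on single points at the gas-phase geometries and is set against the gas phase; 0.5 kcal/mol or less counts as about the same. The calculation gives this step a barrier of 11.0 kcal/mol in the gas phase. For acetonitrile, the conductor-like model raises the barrier by 0.3 kcal/mol; SMD lowers it by 0.2 kcal/mol: both count as about the same as in the gas phase. For toluene, the conductor-like model raises the barrier by 0.2 kcal/mol; SMD raises it by 0.1 kcal/mol: both count as about the same as in the gas phase. Acetonitrile and toluene leave the barrier about where the other does, 0.1 kcal/mol apart, both in the conductor-like model. Charges are IAO charges. The labelled atoms are C3, N8 and O2 of the nitrile oxide and C5 and C6 of the aldehyde, and at them C3-C6 and O2-C5 form, C3-N8 drops to a double bond and C6-C5 drops to a single bond. The labelled atoms bear 0.23 e less charge, whatever its sign, at the transition state than at the reactant end of the path. Take 100 steps computed alike whose labelled atoms bear over 0.10 e less charge, signs aside, at the transition state: acetonitrile in the conductor-like model lowers the barrier in 31 of them, leaves it about the same in 36 and raises it in 33; this step is among the 36 with about the same barrier; in SMD acetonitrile leaves this step's barrier about the same.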